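`CC(C)[CH:4]=[O+:2][BH-:1](C)C`

H1-C4 forms and B1-H1 breaks in the reaction as drawn: `CC(C)[CH:4]=[O+:2][BH-:1](C)C>>CC(C)[CH2:4][O:2][B:1](C)C`. As drawn, from left to right, this step is a hydride shift from boron to carbon in the Lewis adduct of a borane and a carbonyl compound. The reactant, `C[BH-:1](C)[O+:2]=[CH:4]C(C)C`, is a single molecule with two formal charges, a negative one on B1 and a positive one on O2. Its carbonyl partner is isobutyraldehyde and its borane partner is dimethylborane, joined through the bond B1-O2. At C4 sit an isopropyl group and one hydrogen, and C4 is tied to O2 by a double bond. At B1 sit two methyl groups and H1. The product, `C[B:1](C)[O:2][CH2:4]C(C)C`, is a neutral alkoxyborane, in which a dimethylboryl group is attached through O2 to an isobutyl group. On the product side C4 carries a second hydrogen and B1 carries none. C4-O2 drops to a single bond. Neither B1 nor O2 bears a formal charge in the product. The two reaction energies told here are taken between the reactant and the product, each at its lowest located minimum, as the product side's energy less the reactant side's; everything here is at B3LYP-D3(BJ)/def2-SVP in the gas phase, the geometries and harmonic frequencies too; the class is one in which one molecule becomes another. For this step the calculation gives a reaction energy of -45.8 kcal/mol in electronic energy and of -43.7 kcal/mol with zero-point energy: its correction is +2.1 kcal/mol. Every vibration keeps some energy even at absolute zero, its zero-point energy; as many molecules leave as entered, and what changes is how stiff the vibrations are. Leaving the class aside and counting all 14,077 computed steps in which one molecule becomes another, none larger than 26 non-hydrogen atoms, the corrections have their median at 0.0 kcal/mol; -0.9 kcal/mol to +1.8 kcal/mol holds four in five; where no class is known, nothing is added to the electronic reaction energy; keep a margin of 1.8 kcal/mol. In this class by itself 253 steps are counted: a median correction of +2.6 kcal/mol, with four in five from +2.1 kcal/mol to +2.8 kcal/mol; the step told here stands at the lower end of that range. The reaction energy with zero-point energy of a further step of this class is estimated by its electronic reaction energy plus 2.6 kcal/mol, the margin being 0.5 kcal/mol, that range's farthest reach from its median; the margins told here describe the correction's spread, not the reaction energy's accuracy. Worked on this step, the rule by the count of molecules keeps -45.8 kcal/mol; computed: -43.7 kcal/mol; 2.1 kcal/mol apart, outside the count's margin of 1.8 kcal/mol. With the class known, -45.8 kcal/mol plus 2.6 kcal/mol comes to -43.2 kcal/mol, which leaves 0.5 kcal/mol to the computed -43.7 kcal/mol, inside the class's margin of 0.5 kcal/mol; the nearer estimate is the class's.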